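Start from the drawing of the 2-pyridyl member: `C[C:4](=[O:3])/[CH:2]=[CH:7]\[O:8][C:5](=O)c1ccccn1>>C/[C:4]([O:3][C:5](=O)c1ccccn1)=[CH:2]/[CH:7]=[O:8]`. C5 is the carbon to watch. It carries its own carbonyl oxygen and a pyridine ring, joined through the ring carbon next to the ring nitrogen, and it is bound to O8. O8 sits on C7, C7 is double-bonded to C2, and C2 is joined to C4. C4 bears a methyl group and the ketone oxygen O3. Each of C2 and C7 carries one hydrogen.

The hydrogen member is the same chain with the same labels: `C[C:4](=[O:3])/[CH:2]=[CH:7]\[O:8][CH:5]=O>>C/[C:4]([O:3][CH:5]=O)=[CH:2]/[CH:7]=[O:8]`. The one change stands directly on C5, the atom that gains a bond and loses a bond. O3-C5 forms and O8-C5 breaks. As drawn, C4-C2 and C7-O8 rise to double bonds, and O3-C4 and C2-C7 drop to single bonds.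

The forecaster reasoned that nothing on C5 would hinder the approach of O3 in the hydrogen member. It reasoned that this member would have no conjugation to sacrifice and would offer the most electrophilic of simple acyl carbons. The forecaster expected the pyridine ring to be conjugated with the carbonyl in the reactant, and that conjugation to be largely spent at the transition state. The forecaster thought the ring would also stand in the way next to C5. It reasoned that the ring nitrogen would make the carbonyl more electrophilic, but that this would compensate only in part. The forecaster concluded that the ring's presence and the lost conjugation would weigh more, and it expected the hydrogen member to have the lower barrier and guessed a figure for the gap.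

What follows is electronic energy at ωB97M-V/def2-TZVP on geometries from B3LYP-D3(BJ)/def2-SVP in the gas phase wherever nothing else is named, with each barrier counted from the reactant at its lowest located minimum. First the ordering of the two members: the blind forecast that the hydrogen member would have the lower barrier holds: the barrier in electronic energy above the reactant at its lowest located minimum at ωB97M-V/def2-TZVP//B3LYP-D3(BJ)/def2-SVP in the gas phase for the hydrogen member, 15.9 kcal/mol, is lower than that for the 2-pyridyl member, 19.3 kcal/mol. The blind forecast of 5.0 kcal/mol for the gap by which the hydrogen member would lie below the other, both barriers taken in electronic energy above the reactant at its lowest located minimum at ωB97M-V/def2-TZVP//B3LYP-D3(BJ)/def2-SVP in the gas phase, came out 1.6 kcal/mol too large, which counts as a hit. In the calculation, the barrier in electronic energy above the reactant at its lowest located minimum at ωB97M-V/def2-TZVP//B3LYP-D3(BJ)/def2-SVP in the gas phase of the 2-pyridyl member lies 3.4 kcal/mol above that of the hydrogen member.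

Now the transition states. The varied group stands on C5. The bonds to ask about are the two at that atom, O3-C5 and then O8-C5. With the ring on C5, O3-C5 at the transition state of the 2-pyridyl member, 1.70 Å, and O8-C5, 1.70 Å, are about the same. With hydrogen on C5, O3-C5 at the transition state of the hydrogen member, 1.71 Å, and O8-C5, 1.70 Å, are about the same.

Next, progress along the bonds. By bond order is meant the Wiberg bond order in the IAO basis, at B3LYP-D3(BJ)/def2-SVP. For the ring member, at the transition state of the 2-pyridyl member, O3-C5 and O8-C5 are about equally far along. Side by side, the two members are about the same in the O3-C5 distance, the O8-C5 distance, the mean share of their change in bond order that the two forming and breaking bonds have made and the synchronicity, all at the transition state. As for the place on the path, the transition state is central in both members.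

Then where the step ends: the reaction energy in electronic energy between the separate, relaxed molecules of the two sides at ωB97M-V/def2-TZVP//B3LYP-D3(BJ)/def2-SVP in the gas phase for the hydrogen member, 2.7 kcal/mol, is lower than that for the 2-pyridyl member, 3.8 kcal/mol.

Closing pair of barriers, from the geometry method: the barrier in electronic energy above the reactant at its lowest located minimum at B3LYP-D3(BJ)/def2-SVP in the gas phase for the 2-pyridyl member, 18.1 kcal/mol, is higher than that for the hydrogen member, 14.5 kcal/mol.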